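Take only what the drawing can vouch for: `CC[C:7](/[CH:5]=[N:9]/C(C)C)=[N+:4]=[N-:8]>>CC[c:7]1[cH:5][n:9](C(C)C)[n:8][n:4]1`. C7 carries the ethyl group and the diazo unit, N4 and N8, with N8 at its free end. Next to it stands C5, which has one hydrogen and a double bond to N9, and N9 bears the isopropyl group. The step drawn here, read from left to right, is a ring closure of an alpha-diazoimine to a 1,2,3-triazole. N9-N8 is the new bond as drawn. The product's ring has five atoms.

What can be claimed before any energy is known? The forecaster reasoned that a conjugated diazo compound closing onto a heteroatom should be quick. The forecaster assumed that the lowest reactant minimum would be an extended form, and that the cost of bringing N8 and N9 together would be folded into the barrier. The forecaster judged that the step should run downhill, since a high-energy diazo unit would give way to an aromatic triazole.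

A barrier needs its terms fixed first: here the level is ωB97M-V/def2-TZVP//B3LYP-D3(BJ)/def2-SVP in the gas phase, energies are told in electronic energy and a barrier is measured from the reactant at its lowest located minimum, save where something else is named. The calculation finds a 10.7 kcal/mol barrier at ωB97M-V/def2-TZVP//B3LYP-D3(BJ)/def2-SVP in the gas phase, in electronic energy, above the reactant at its lowest located minimum. The blind forecast of 11.0 kcal/mol for the barrier in electronic energy above the reactant at its lowest located minimum at ωB97M-V/def2-TZVP//B3LYP-D3(BJ)/def2-SVP in the gas phase turned out 0.3 kcal/mol too high, which counts as a hit.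

Does that figure survive a change in the kind of energy? Counting the zero-point motion brings a 10.2 kcal/mol barrier at ωB97M-V/def2-TZVP//B3LYP-D3(BJ)/def2-SVP in the gas phase, in electronic energy with zero-point energy, above the reactant at its lowest located minimum. The next kind yields a 9.7 kcal/mol barrier at ωB97M-V/def2-TZVP//B3LYP-D3(BJ)/def2-SVP in the gas phase, in enthalpy, above the reactant at its lowest located minimum. Free energy with harmonic modes comes to a 10.3 kcal/mol barrier at ωB97M-V/def2-TZVP//B3LYP-D3(BJ)/def2-SVP in the gas phase, in free energy (harmonic, 1 atm), above the reactant at its lowest located minimum. The treatment of low modes after Grimme places each vibration's entropy between that of a harmonic oscillator and that of a free rotor, closer to the rotor the softer the vibration, while zero-point energy and enthalpy stay harmonic. That treatment yields a 10.6 kcal/mol barrier at ωB97M-V/def2-TZVP//B3LYP-D3(BJ)/def2-SVP in the gas phase, in free energy (low modes after Grimme, 1 atm), above the reactant at its lowest located minimum. And does the standard state count for anything? Changing it yields a 10.3 kcal/mol barrier at ωB97M-V/def2-TZVP//B3LYP-D3(BJ)/def2-SVP in the gas phase, in free energy (harmonic, 1 M), above the reactant at its lowest located minimum and a 10.6 kcal/mol barrier at ωB97M-V/def2-TZVP//B3LYP-D3(BJ)/def2-SVP in the gas phase, in free energy (low modes after Grimme, 1 M), above the reactant at its lowest located minimum.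

A sceptic then asks how much hangs on the method. With the saddle point and the minima on both sides kept as optimised at B3LYP-D3(BJ)/def2-SVP, the barrier in electronic energy above the reactant at its lowest located minimum in the gas phase comes to 9.9 kcal/mol at B3LYP-D3(BJ)/def2-SVP, 9.5 kcal/mol at B3LYP-D3(BJ)/6-31G(d), 10.5 kcal/mol at PBE0-D3(BJ)/def2-TZVP, 11.4 kcal/mol at ωB97X-D/def2-TZVP and 10.7 kcal/mol at ωB97M-V/def2-TZVP. Set against the geometry's own method, going from B3LYP-D3(BJ)/def2-SVP to B3LYP-D3(BJ)/6-31G(d)//B3LYP-D3(BJ)/def2-SVP, in electronic energy in the gas phase, moves the barrier, counted from the reactant at its lowest located minimum, by 0.4 kcal/mol: the two values count as about the same. Likewise, going from B3LYP-D3(BJ)/def2-SVP to PBE0-D3(BJ)/def2-TZVP//B3LYP-D3(BJ)/def2-SVP, in electronic energy in the gas phase, moves the barrier, counted from the reactant at its lowest located minimum, by 0.6 kcal/mol: the two values count as about the same. For the remaining comparison, going from B3LYP-D3(BJ)/def2-SVP to ωB97X-D/def2-TZVP//B3LYP-D3(BJ)/def2-SVP, in electronic energy in the gas phase, raises the barrier, counted from the reactant at its lowest located minimum, by 1.5 kcal/mol.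

Last comes the surrounding medium, tried in four ways. To begin, at B3LYP-D3(BJ)/def2-SVP, in electronic energy, a conductor-like polarizable continuum model of acetonitrile in place of the gas phase moves the barrier, counted from the reactant at its lowest located minimum, by 0.0 kcal/mol: the two values count as about the same. Next, at B3LYP-D3(BJ)/def2-SVP, in electronic energy, the SMD (solvation model based on density) continuum model of acetonitrile in place of the gas phase moves the barrier, counted from the reactant at its lowest located minimum, by 0.6 kcal/mol: the two values count as about the same. Then, at B3LYP-D3(BJ)/def2-SVP, in electronic energy, a conductor-like polarizable continuum model of toluene in place of the gas phase moves the barrier, counted from the reactant at its lowest located minimum, by 0.1 kcal/mol: the two values count as about the same. Finally, at B3LYP-D3(BJ)/def2-SVP, in electronic energy, the SMD (solvation model based on density) continuum model of toluene in place of the gas phase moves the barrier, counted from the reactant at its lowest located minimum, by 0.6 kcal/mol: the two values count as about the same.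

Where does the closure lead? The step has a -29.2 kcal/mol reaction energy at ωB97M-V/def2-TZVP//B3LYP-D3(BJ)/def2-SVP in the gas phase, in electronic energy, between the minima at the two ends of the path. It also has a -24.9 kcal/mol reaction energy at B3LYP-D3(BJ)/def2-SVP in the gas phase, in electronic energy, between the minima at the two ends of the path. The calculation adds a -27.8 kcal/mol reaction energy at ωB97M-V/def2-TZVP//B3LYP-D3(BJ)/def2-SVP in the gas phase, in electronic energy, between the reactant and the product, each at its lowest located minimum. The blind forecast of -30.0 kcal/mol for the reaction energy in electronic energy between the reactant and the product, each at its lowest located minimum at ωB97M-V/def2-TZVP//B3LYP-D3(BJ)/def2-SVP in the gas phase turned out 2.2 kcal/mol too low.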